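`COC(=O)[C@@H]1[C@H](c2ccco2)[C@H:7]2[C:1](=O)[O:3][C@@H:8]1[CH:9]=[CH:5]2`

Today's case starts with two bonds that have to break, C7-C1 and C8-O3, in this reaction: `COC(=O)[C@@H]1[C@H](c2ccco2)[C@H:7]2[C:1](=O)[O:3][C@@H:8]1[CH:9]=[CH:5]2>>O=[C:1]=[O:3].COC(=O)[C@@H]1[C@H](c2ccco2)[CH:7]=[CH:5][CH:9]=[CH:8]1`. As drawn, from left to right, this step is a retro-Diels-Alder loss of carbon dioxide from the bicyclic adduct of a 2-pyrone and an alkene. Now look at what has to be made. You will find no new bond between atoms that were apart: O3-C1 rises to a double bond, C7-C5 and C9-C8 each rise to a double bond, and C5-C9 drops to a single bond. What remains of the bicycle once the small molecule has left? A six-membered carbon ring, carrying the ester group and the furan ring on neighbouring carbons.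

So how high is the pass between these two ends? And when you say "the barrier", which number do you mean? One saddle point can be quoted in several ways, and each of them is correct, so you need to state your convention. Here it is: unless something else is named, an energy here is an electronic energy at ωB97M-V/def2-TZVP on geometries from B3LYP-D3(BJ)/def2-SVP in the gas phase, and a barrier is counted from the reactant at its lowest located minimum.

Begin with the bare electronic energy, where the calculation gives the step a 40.4 kcal/mol barrier in electronic energy above the reactant at its lowest located minimum at ωB97M-V/def2-TZVP//B3LYP-D3(BJ)/def2-SVP in the gas phase. What comes next? Zero-point energy is the vibrational energy that a molecule keeps even in its lowest vibrational state. Include it, and the step has a 37.7 kcal/mol barrier in electronic energy with zero-point energy above the reactant at its lowest located minimum at ωB97M-V/def2-TZVP//B3LYP-D3(BJ)/def2-SVP in the gas phase. Do you want that correction by itself? Then going from electronic energy to electronic energy with zero-point energy at B3LYP-D3(BJ)/def2-SVP in the gas phase lowers the barrier, counted from the reactant at its lowest located minimum, by 2.7 kcal/mol.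

Move on to enthalpy, and you read a 38.2 kcal/mol barrier in enthalpy above the reactant at its lowest located minimum at ωB97M-V/def2-TZVP//B3LYP-D3(BJ)/def2-SVP in the gas phase. For free energy with every mode treated as harmonic, the computed value is a 36.8 kcal/mol barrier in free energy (harmonic, 1 atm) above the reactant at its lowest located minimum at ωB97M-V/def2-TZVP//B3LYP-D3(BJ)/def2-SVP in the gas phase. Switch the standard state, and you have a 36.8 kcal/mol barrier in free energy (harmonic, 1 M) above the reactant at its lowest located minimum at ωB97M-V/def2-TZVP//B3LYP-D3(BJ)/def2-SVP in the gas phase.

What about the low modes? Give them their separate treatment, and the step shows a 37.1 kcal/mol barrier in free energy (low modes after Grimme, 1 atm) above the reactant at its lowest located minimum at ωB97M-V/def2-TZVP//B3LYP-D3(BJ)/def2-SVP in the gas phase. Switch the standard state once again, and you arrive at a 37.1 kcal/mol barrier in free energy (low modes after Grimme, 1 M) above the reactant at its lowest located minimum at ωB97M-V/def2-TZVP//B3LYP-D3(BJ)/def2-SVP in the gas phase.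

Where does the step lead? The path has a -5.0 kcal/mol reaction energy in electronic energy between the minima at the two ends of the path at ωB97M-V/def2-TZVP//B3LYP-D3(BJ)/def2-SVP in the gas phase. The step also shows a -7.7 kcal/mol reaction energy in electronic energy between the minima at the two ends of the path at B3LYP-D3(BJ)/def2-SVP in the gas phase.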